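The reactant `CC(C)[C:7](=[O:9])[CH2:6][Si:1](C)(C)C` is a ketone whose carbonyl carbon C7 bears the oxygen O9, an isopropyl group and the methylene carbon C6. C6 carries two hydrogens and a silicon atom, Si1, and Si1 bears three methyl groups, so a trimethylsilyl group stands on the carbon next to the carbonyl carbon. Read along the chain, the four reacting atoms run Si1, C6, C7, O9, and in the drawing Si1 and O9 share no bond. The product as drawn is `CC(C)[C:7]([O:9][Si:1](C)(C)C)=[CH2:6]`. As drawn, from left to right, this step is a 1,3-shift of a silyl group from carbon to oxygen.

Reactant and product are isomers: no atom enters or leaves, and the step has one molecule on each side. One bond forms and one breaks. Si1-O9 is the new bond, and Si1-C6 is lost. The two bonds of the chain between C6 and O9 change their order: C6-C7 rises to a double bond, and C7-O9 drops to a single bond. The groups outside these four atoms appear unchanged on both sides of the arrow: the three methyl groups stay on silicon, the isopropyl group stays on C7, and the two hydrogens stay on C6. What is new in the product is a carbon-carbon double bond in place of the carbonyl group and a silicon-oxygen bond in place of the silicon-carbon bond to C6. C6 is now a terminal methylene group, C7 bears the oxygen by a single bond, and O9 links C7 to silicon.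

On geometries from B3LYP-D3(BJ)/def2-SVP throughout: electronic energies in the gas phase, with barriers from the reactant at its lowest located minimum. -0.7 kcal/mol: by so much this step's barrier moves from M06-2X/def2-TZVP, 32.0 kcal/mol, to ωB97M-V/def2-TZVP, 31.3 kcal/mol. Eight of ten of the 83 steps of its class computed alike show a move between -0.9 kcal/mol and -0.4 kcal/mol, with a median of -0.6 kcal/mol: this step lies inside that span. In eight of ten or more of these steps the class's median, added to the barrier at M06-2X/def2-TZVP, gave the barrier at ωB97M-V/def2-TZVP to within 0.3 kcal/mol: on a next step of the class computed alike allow for that much. This step's own sum, 31.4 kcal/mol, misses its barrier at ωB97M-V/def2-TZVP by 0.1 kcal/mol: within the allowance; with nothing added the two barriers lie 0.7 kcal/mol apart; this step is itself among the 83 steps counted.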